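`C/[N:8]=[N+:5](\C)[N-:7]C.C1[CH:3]=[CH:2]1>>C[N:8]1[N:5](C)[N:7](C)[C@H:2]2C[C@@H:3]12`

`COC(=O)[N-:7]/[N+:5](C)=[N:8]/C.C1[CH:3]=[CH:2]1>>COC(=O)[N:7]1[N:5](C)[N:8](C)[C@H:3]2C[C@@H:2]12`

The two reactions shown share their class: either one, taken from left to right as drawn, is a 1,3-dipolar cycloaddition of an azimine to an alkene.

The one change between the two structures stands on N7: the methyl member has a methyl group there, and the methoxycarbonyl member has a methoxycarbonyl group, attached through its carbonyl carbon. On the left-hand side of each reaction stand two separate molecules. One is the azimine, a chain of three nitrogens, N8, N5 and N7, with a double bond between N8 and N5, a formal positive charge on N5 and a formal negative charge on N7. The other is the alkene, a three-membered ring with its double bond between C3 and C2 and a methylene group as the third ring atom. On the right-hand side of each reaction stands one molecule without formal charges, in which a ring of five atoms, N8, N5, N7, C2 and C3, is fused to the three-membered ring. Two bonds are new on this side: N8-C3 forms and N7-C2 forms. N8-N5 drops to a single bond, and C3-C2 drops to a single bond. The changed group is bonded directly to N7 on both sides, so it sits on an atom whose bonds change, and N7-C2 is the new bond at that atom.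

The four numbers rest on the structures optimised at B3LYP-D3(BJ)/def2-SVP; reaction energies are ranked with their signs, the more negative being the lower, and not ranked at 1.0 kcal/mol or less apart; either member's reaction energy is a difference between the separate, relaxed molecules of the two sides: right-hand side less left-hand side; gas phase and electronic energy are common to the four reaction energies.

At B3LYP/def2-SVP the reaction energy of the methyl member is -49.1 kcal/mol and that of the methoxycarbonyl member -61.2 kcal/mol: a difference of 12.1 kcal/mol, and the methoxycarbonyl member lies lower.

Taken at B3LYP-D3(BJ)/def2-SVP, the reaction energy is -56.5 kcal/mol in the methyl member's case and -69.0 kcal/mol in the methoxycarbonyl member's: the methoxycarbonyl member is lower in reaction energy by 12.5 kcal/mol.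

The difference, the methoxycarbonyl member's reaction energy less the methyl member's, is itself a reaction energy: that of a formal exchange, the methoxycarbonyl member's reaction run forwards and the methyl member's run backwards.

From B3LYP/def2-SVP to B3LYP-D3(BJ)/def2-SVP, -7.4 kcal/mol is the shift of the methyl member's reaction energy and -7.8 kcal/mol that of the methoxycarbonyl member's: the difference goes from -12.1 kcal/mol to -12.5 kcal/mol, a change of 0.4 kcal/mol.

For 289 pairs from 214 reactions of the class, this change of level shifts a reaction energy by 9.4 kcal/mol and the difference within a pair by 0.5 kcal/mol, median sizes; in eight pairs out of ten the difference changes by at most 1.1 kcal/mol; for the 217 pairs that can be ranked at B3LYP/def2-SVP, the ranking at B3LYP-D3(BJ)/def2-SVP is the same in 202, reversed in none and too close to call in 15; this pair was itself counted.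

Looking ahead to the next pair of this class, take the difference as it stands at B3LYP/def2-SVP and use that value at B3LYP-D3(BJ)/def2-SVP: eight pairs out of ten stay within 1.1 kcal/mol; the lower member stays the lower in 202 of 217 pairs that can be ranked; the 0.5 kcal/mol of a difference compares with 9.4 kcal/mol for a reaction energy on its own: at least double; the accuracy of either level is not what these counts test.

This pair's own difference changes by 0.4 kcal/mol between the two settings, within the rule's 1.1 kcal/mol; the ranking is the same both times: the methoxycarbonyl member lies lower at B3LYP/def2-SVP and at B3LYP-D3(BJ)/def2-SVP.

How often such an estimate holds was counted on some computed cases of the class; for further cases it may hold less often.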